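The forecaster pictured a single cyclic shift on seeing `[CH2:9]=[CH:3][CH2:4][S@@:5](=[O:6])Cc1ccccc1` and `[CH2:4]=[CH:3][CH2:9][O:6][S:5]Cc1ccccc1`. In the drawn structures sulfur S5 carries the oxygen O6, a benzyl group and an allyl chain that runs from C4 through C3 to C9. In the product the chain hangs on oxygen, so C4-S5 breaks and C9-O6 forms. The reacting atoms C4, S5, O6, C9 and C3 make a ring of five.

How high should the climb be? The forecaster reasoned that a thermally allowed shift through a compact ring should cost a moderate amount. It reasoned that the polarised bond between sulfur and oxygen would make O6 a good nucleophilic end. It thought that the allylic bond to sulfur would be weak and easily loosened. Against that, the forecaster expected the product to be less stable than the starting sulfoxide, so that the step would run somewhat uphill.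

How long should the two bonds be at the top? The forecaster expected both changes to be balanced in their fractional progress. The bond to sulfur was expected to be stretched, and the new bond to oxygen was expected to remain longer than its final value.

Where on the path should the top lie? The forecaster inferred a central position from the balanced progress it expected and from the uphill course it expected.

Now the geometry from the calculation. The allylic bond starts as C4-S5 measuring 1.89 Å at the reactant end of the path. The saddle point shows 2.04 Å for C9-O6 and 2.48 Å for C4-S5 at the transition state, and the vibrational analysis gives a single imaginary frequency of 279i cm-1. The new bond ends as C9-O6 measuring 1.43 Å at the product end of the path.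

How far have the bonds changed at that point? For what comes next, by bond order is meant the Wiberg bond order in the IAO basis, by charge the IAO charge, at B3LYP-D3(BJ)/def2-SVP. The calculation gives C9-O6 with a bond order of 0.38 at the transition state and C4-S5 with a bond order of 0.34. In terms of progress, C9-O6 has covered 39% of the way to its product bond order, while C4-S5 has covered 58% of the way to its product bond order. Across the pair, on average the two forming and breaking bonds stand at 48% of their change in bond order. The allyl chain itself shows C3-C4 with a bond order of 1.49 and C9-C3 with a bond order of 1.45. As for the course of the path, along the path the bonds change in one stage.

What happens to the charges on the polar unit? The calculation finds S5 with a charge of 1.02 e at the reactant end of the path and O6 with a charge of -0.86 e. At the saddle point it finds S5 with a charge of 0.64 e at the transition state and O6 with a charge of -0.68 e.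

Then the energies. As a convention, energies are given in electronic energy at ωB97M-V/def2-TZVP//B3LYP-D3(BJ)/def2-SVP in the gas phase, unless something else is named, and a barrier is counted from the minimum at the reactant end of the path. The calculation gives a 26.3 kcal/mol barrier in electronic energy above the minimum at the reactant end of the path at ωB97M-V/def2-TZVP//B3LYP-D3(BJ)/def2-SVP in the gas phase. For the two ends it gives a reaction energy of 2.0 kcal/mol in electronic energy between the minima at the two ends of the path at ωB97M-V/def2-TZVP//B3LYP-D3(BJ)/def2-SVP in the gas phase. The choice of functional shows in the numbers: on this one geometry the barrier in electronic energy above the minimum at the reactant end of the path in the gas phase comes to 14.2 kcal/mol at B3LYP-D3(BJ)/def2-SVP, 15.4 kcal/mol at B3LYP/6-31G(d), 19.2 kcal/mol at M06-2X/def2-SVP, 20.2 kcal/mol at ωB97X-D/def2-SVP and 26.3 kcal/mol at ωB97M-V/def2-TZVP.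

What remains is to go through the guesses one by one. On the climb: the blind forecast of 22.0 kcal/mol for the barrier in electronic energy above the minimum at the reactant end of the path at ωB97M-V/def2-TZVP//B3LYP-D3(BJ)/def2-SVP in the gas phase came out 4.3 kcal/mol too low. On the new bond to oxygen: the blind forecast of 2.05 Å for C9-O6 at the transition state came out 0.01 Å too long, which counts as a hit. On the bond to sulfur: the forecast of 2.35 Å for C4-S5 came out 0.13 Å too short, which counts as a hit. On the place of the saddle point along the path: the blind forecast that the transition state would be central holds: this is a central transition state.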